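Take the reaction as drawn, `Cc1ccc([C:8]2=[CH:1][CH:4]=[CH:5][C@@:3]2(C)[CH:7]=O)cc1>>Cc1ccc([C@:8]2([CH:7]=O)[CH:1]=[CH:4][CH:5]=[C:3]2C)cc1`, and name the bonds that have to be made and broken: C7-C8 forms and C7-C3 breaks. What is C7? It is the carbon of the formyl group, and on the left it stands on C3. And C3? It is a ring carbon with four single bonds, to C5, to C8, to a methyl group and to C7. The ring as drawn is a cyclopentadiene with five carbons: C8 and C1 share one double bond, and C4 and C5 share the other. The tolyl group stands on C8, whose three neighbours are C1, C3 and the tolyl ring. Notice that C3 and C8 are neighbours in the ring. The formyl group passes from one ring carbon to the adjacent one, and the bond between those two carbons stays in place.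

Now look at the right-hand side, `C[C:3]1=[CH:5][CH:4]=[CH:1][C@@:8]1([CH:7]=O)c1ccc(C)cc1`. C8 has four neighbours there: C1, C3, the tolyl ring and C7, all through single bonds. C3 has three neighbours: C5, C8 and the methyl carbon. What happens to the double bonds? Walk round the ring and you can read it off: C8-C1 drops to a single bond, C1-C4 rises to a double bond, C4-C5 drops to a single bond and C3-C5 rises to a double bond. Count them and you find two ring double bonds on each side, so the product is again a cyclopentadiene. No hydrogen changes place: C1, C4 and C5 each carry one on both sides. The two structures are isomers, with the stereocentre at C3 on the left and at C8 on the right. How high is the pass between them?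

Each number in a solvent rests on single points at the gas-phase geometries, in electronic energy at B3LYP-D3(BJ)/def2-SVP, and is set against the gas phase; the barrier is counted from the minimum at the reactant end of the path; up to 0.5 kcal/mol counts as about the same. For this transfer of the formyl group from C3 to C8, the calculation finds a barrier of 14.6 kcal/mol in the gas phase. In acetonitrile the conductor-like model raises the barrier by 0.3 kcal/mol and SMD raises it by 0.3 kcal/mol: both count as about the same as in the gas phase. In toluene the conductor-like model raises the barrier by 0.2 kcal/mol and SMD raises it by 0.3 kcal/mol: both count as about the same as in the gas phase. In the conductor-like model the barrier comes out about the same in acetonitrile and in toluene: 0.1 kcal/mol apart. On the right of the drawn reaction, C8 carries both the formyl group and the tolyl group. By charge is meant the IAO charge. The labelled atoms are the ring carbons C1, C3, C4, C5 and C8 and the formyl carbon C7: at them C7-C8 forms, C7-C3 breaks, C8-C1 drops to a single bond, C1-C4 rises to a double bond, C4-C5 drops to a single bond and C3-C5 rises to a double bond. The labelled atoms bear about as much charge, whatever its sign, at the transition state as at the reactant end of the path. Take 100 steps computed alike whose labelled atoms bear about as much charge, signs aside, at the transition state: acetonitrile in the conductor-like model lowers the barrier in 46 of them, leaves it about the same in 36 and raises it in 18; this step is among the 36 with about the same barrier; in SMD acetonitrile leaves this step's barrier about the same.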